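Groups first, straight off the drawing of `CC(=O)[N-:2]/[N+:9](C)=[N:7]/C.CO[C:3](C)=[CH2:1]>>CO[C@:3]1(C)[N:2](C(C)=O)[N:9](C)[N:7](C)[CH2:1]1`: an acetyl group on N2, one methyl group each on N9 and N7, and, in the other molecule, a methoxy group and a methyl group on C3, with C1 a plain methylene end. The step drawn here, read from left to right, is a 1,3-dipolar cycloaddition of an azimine to an alkene. Note to self, go through the pieces one at a time. The azimine is `C/[N:7]=[N+:9](\C)[N-:2]C(C)=O`, an open chain of three nitrogens, running N2, N9, N7. N2 carries the formal negative charge and the acetyl group, so a carbonyl carbon stands directly on that end of the chain. N9, in the middle, carries the formal positive charge and a methyl group; it has a single bond to N2 and a double bond to N7. N7, at the other end, has its methyl group and that double bond. The alkene is `[CH2:1]=[C:3](C)OC`: C3 holds the methoxy oxygen and the methyl group, C1 holds two hydrogens, and a double bond joins them. Two bonds form between the molecules. N7-C1 joins the methyl-bearing end of the chain to the methylene end of the alkene, and N2-C3 joins the acetyl-bearing end to the carbon with the methoxy group. N7-N9 drops to a single bond, and C1-C3 drops to a single bond. The transition state of this step has the exo shape. Endo and exo go by the alkene's methyl group here, and not by its ether group. The product `CO[C@@:3]1(C)[CH2:1][N:7](C)[N:9](C)[N:2]1C(C)=O` has a new five-membered ring of three nitrogens and two carbons. In it C3 is a drawn stereocentre, still with its methoxy and methyl groups, C1 is a ring methylene, and N2 and N9 carry no formal charge. Geometries from B3LYP-D3(BJ)/def2-SVP; on them electronic energies in the gas phase, barriers from the separated molecules. 17.9 kcal/mol at M06-2X/def2-TZVP, 17.3 kcal/mol at ωB97M-V/def2-TZVP: this step's barrier moves by -0.6 kcal/mol between the two. Eight of ten of the 162 steps of its class computed alike show a move between -1.4 kcal/mol and +0.2 kcal/mol, with a median of -0.6 kcal/mol: this step lies inside that span. What to allow for on a next step of this class computed alike: 0.8 kcal/mol around the barrier at M06-2X/def2-TZVP with the class's median added, as in eight of ten or more of these steps. For this step too the sum came within the allowance: 17.3 kcal/mol, 0.0 kcal/mol from its barrier at ωB97M-V/def2-TZVP; with nothing added the two barriers lie 0.6 kcal/mol apart; this step is itself among the 162 steps counted.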